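The forecaster saw the structures, the bonds that change, the level and the medium, and saw no number of the calculation. Partner A is `C[CH:9]=[C:6]=O`, which bears C6 and C9, and partner B is `[O:8]=[CH:7]C(F)(F)F`, which bears C7 and O8. The product as drawn holds a four-membered ring. Its new bonds are C9-C7 and C6-O8, while C9-C6 and C7-O8 drop to single bonds. The trifluoromethyl group stands on C7 and the methyl group on C9.

Which contact would form the tighter link at the saddle point? The forecaster reasoned that C6 would act as the electrophile and O8 as the nucleophile. It expected the lone pair of O8 to attack C6 and negative charge to gather on C9. It pictured C6-O8 as fairly formed at the saddle point. The forecaster guessed a distance for C6-O8 from that picture, and it guessed a greater one for C9-C7.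

How high would the barrier be? The forecaster reasoned that the closing four-membered ring and the charge separation would cost energy. It expected the reactivity of partner A and the activation of partner B by the trifluoromethyl group to offset part of that cost. It guessed a figure for the barrier from these two pulls.

What would the saddle point look like as a whole? The forecaster reasoned that one bond would be fairly formed and the other would not. It concluded that the ring closure would still be distant. It judged the transition state to be central overall.

Now the calculation, starting with the height of the barrier. Barriers are counted from the complex of the two partners; unless something else is named they are given in electronic energy, in the gas phase, at ωB97M-V/def2-TZVP//B3LYP-D3(BJ)/def2-SVP. In the calculation, with the saddle point and the minima on both sides kept as optimised at B3LYP-D3(BJ)/def2-SVP, the barrier in electronic energy above the complex of the two partners in the gas phase comes to 20.5 kcal/mol at B3LYP-D3(BJ)/def2-SVP, 19.8 kcal/mol at B3LYP-D3(BJ)/6-31G(d), 20.9 kcal/mol at M06-2X/6-31G(d), 21.8 kcal/mol at ωB97X-D/6-311+G(d,p) and 20.5 kcal/mol at ωB97M-V/def2-TZVP. The blind forecast of 21.0 kcal/mol for the barrier in electronic energy above the complex of the two partners at ωB97M-V/def2-TZVP//B3LYP-D3(BJ)/def2-SVP in the gas phase came out 0.5 kcal/mol too high, which counts as a hit.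

How many stages does the path have? The path has a single stage. Across the whole step the calculation has a -37.1 kcal/mol reaction energy in electronic energy between the minima at the two ends of the path at ωB97M-V/def2-TZVP//B3LYP-D3(BJ)/def2-SVP in the gas phase.

How long are the two new bonds at the saddle point? The optimised structure has a single imaginary frequency of 583i cm-1, and it has C9-C7 measuring 1.99 Å at the transition state. The forecast of 2.45 Å for C9-C7 came out 0.46 Å too long. The same structure has C6-O8 measuring 2.17 Å. The forecast of 1.85 Å for C6-O8 came out 0.32 Å too short. For scale, the computed path ends with C9-C7 measuring 1.55 Å at the product end of the path and C6-O8 measuring 1.38 Å.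

Charges are IAO charges and bond orders are Wiberg bond orders in the IAO basis, at B3LYP-D3(BJ)/def2-SVP. How far has the step come at the saddle point? The two new bonds stand at a bond order of 0.44 for C9-C7 at the transition state and a bond order of 0.20 for C6-O8. The two drawn double bonds stand at a bond order of 1.31 for C9-C6 and a bond order of 1.45 for C7-O8. C9-C7 stands at 44% of its change in bond order, and C6-O8 stands at 20% of its change in bond order. The two forming bonds have made 32% of their change in bond order on average. The blind forecast that the transition state would be central does not hold: this is an early transition state.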